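Start with the drawing, `CC(C)O[C:6](/[CH:1]=[N:4]/C)=[C:7](C)[CH3:8]>>CC(C)O/[C:6](=[CH:1]/[NH:4]C)[C:7](C)=[CH2:8]`, and read off which groups sit on and next to the reacting atoms. What does N4 carry? It has a methyl group and a double bond to C1, and C1 bears one hydrogen. What stands on the other side of C1? That is C6, which carries the isopropoxy group through its oxygen and a double bond to C7. C7 bears two methyl groups. One of them is C8, and H8 is one of its three hydrogens.

As drawn, from left to right, this step is a [1,5] sigmatropic shift of hydrogen from a methyl group, cis to the imine carbon and facing the lone pair of nitrogen, to the nitrogen of a 1-azadiene, giving a dienamine.

Which bonds form or break? H8-C8 breaks and H8-N4 forms, so the drawing has one bond lost and one new bond. Now count along the chain that links these two ends: C8, C7, C6, C1 and N4 make five atoms. What happens to the bonds of that chain? C8-C7 rises to a double bond, and C7-C6 drops to a single bond. C6-C1 rises to a double bond, and C1-N4 drops to a single bond. And what is new in the product? C8 is now a methylene end on C7, with two hydrogens, and N4 bears the former H8 beside its methyl group.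

In the steps of this class one molecule passes through the saddle point; either barrier is a height above the reactant at its lowest located minimum; energies, harmonic frequencies and geometries are from B3LYP-D3(BJ)/def2-SVP, the gas ideal, 1 atm, 298.15 K. To reach a free energy of activation the electronic barrier is corrected for zero-point energy, for thermal enthalpy and, through minus the temperature times its change, for entropy. This step's correction, -1.8 kcal/mol, is the barrier in free energy, 26.5 kcal/mol, less the electronic barrier, 28.3 kcal/mol. With 193 of the class's steps counted the median correction is -1.8 kcal/mol; four in five range from -2.2 kcal/mol to -1.2 kcal/mol; the step told here lies inside that range. For a further step of the class: its electronic barrier less 1.8 kcal/mol, margin 0.6 kcal/mol: enough in at least four of five counted steps. Here: 28.3 kcal/mol less 1.8 kcal/mol leaves 26.5 kcal/mol, against 26.5 kcal/mol computed: 0.0 kcal/mol apart, inside the margin.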